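`c1ccc([C:5]#[N+:8][S-:4])cc1.CC(C)[C:9]#[CH:7]`

A phenyl ring sits on C5, and C5 is triply bonded to N8, which carries the positive formal charge and holds S4 with the negative one. In the alkyne, an isopropyl group sits on C9 and a hydrogen on C7. The reaction as drawn is `c1ccc([C:5]#[N+:8][S-:4])cc1.CC(C)[C:9]#[CH:7]>>CC(C)[c:9]1[c:5](-c2ccccc2)[n:8][s:4][cH:7]1`. Two bonds form, C5-C9 and S4-C7. The product holds a five-membered ring with the phenyl and isopropyl groups on neighbouring carbons. The step drawn here, read from left to right, is a 1,3-dipolar cycloaddition of a nitrile sulfide to an alkyne.

How high should the barrier be? The forecaster judged the dipole very reactive. It reasoned that the large, polarizable sulfur end would interact strongly with the alkyne. It thought the phenyl group would stabilise the dipole somewhat. The forecaster argued that setting the isopropyl-bearing carbon beside the phenyl-bearing carbon should add to the barrier.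

Where should the step end? The forecaster expected it to run downhill. It reasoned that a weak sulfur-nitrogen linkage and an alkyne pi bond would be consumed for a new heterocyclic ring, but it was mistaken about the linkage: S4-N8 stays in the ring, and the dipole gives up a C5-N8 pi bond instead.

So what does the saddle point cost? Energies are given in electronic energy at ωB97M-V/def2-TZVP//B3LYP-D3(BJ)/def2-SVP in the gas phase and a barrier is counted from the separated molecules, unless something else is named. The calculation finds a 12.5 kcal/mol barrier above the separated molecules, in electronic energy at ωB97M-V/def2-TZVP//B3LYP-D3(BJ)/def2-SVP in the gas phase. The blind forecast of 12.0 kcal/mol for the barrier in electronic energy above the separated molecules at ωB97M-V/def2-TZVP//B3LYP-D3(BJ)/def2-SVP in the gas phase was 0.5 kcal/mol too low, which counts as a hit.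

What happens to that figure in other kinds of energy? Next in line stands a 13.1 kcal/mol barrier above the separated molecules, in electronic energy with zero-point energy at ωB97M-V/def2-TZVP//B3LYP-D3(BJ)/def2-SVP in the gas phase. Then comes a 12.9 kcal/mol barrier above the separated molecules, in enthalpy at ωB97M-V/def2-TZVP//B3LYP-D3(BJ)/def2-SVP in the gas phase. The step to free energy yields a 25.1 kcal/mol barrier above the separated molecules, in free energy (harmonic, 1 atm) at ωB97M-V/def2-TZVP//B3LYP-D3(BJ)/def2-SVP in the gas phase. The treatment of low modes after Grimme gives each vibration an entropy between that of a harmonic oscillator and that of a free rotor, closer to the rotor the softer the vibration, while zero-point energy and enthalpy stay harmonic. That treatment gives a 26.1 kcal/mol barrier above the separated molecules, in free energy (low modes after Grimme, 1 atm) at ωB97M-V/def2-TZVP//B3LYP-D3(BJ)/def2-SVP in the gas phase. At the other standard state the calculation has a 23.2 kcal/mol barrier above the separated molecules, in free energy (harmonic, 1 M) at ωB97M-V/def2-TZVP//B3LYP-D3(BJ)/def2-SVP in the gas phase and a 24.2 kcal/mol barrier above the separated molecules, in free energy (low modes after Grimme, 1 M) at ωB97M-V/def2-TZVP//B3LYP-D3(BJ)/def2-SVP in the gas phase.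

Does the figure depend on the functional and basis set? With the saddle point and the minima on both sides kept as optimised at B3LYP-D3(BJ)/def2-SVP, the barrier in electronic energy above the separated molecules in the gas phase comes to 8.8 kcal/mol at B3LYP-D3(BJ)/def2-SVP, 18.0 kcal/mol at B3LYP/6-31G(d), 15.0 kcal/mol at M06-2X/def2-TZVP, 14.4 kcal/mol at ωB97X-D/def2-TZVP and 12.5 kcal/mol at ωB97M-V/def2-TZVP. Set against the level of the geometries, in electronic energy in the gas phase, the change from B3LYP-D3(BJ)/def2-SVP to B3LYP/6-31G(d)//B3LYP-D3(BJ)/def2-SVP raises the barrier, counted from the separated molecules, by 9.2 kcal/mol. Likewise, in electronic energy in the gas phase, the change from B3LYP-D3(BJ)/def2-SVP to M06-2X/def2-TZVP//B3LYP-D3(BJ)/def2-SVP raises the barrier, counted from the separated molecules, by 6.2 kcal/mol. The third comparison runs the same way: in electronic energy in the gas phase, the change from B3LYP-D3(BJ)/def2-SVP to ωB97X-D/def2-TZVP//B3LYP-D3(BJ)/def2-SVP raises the barrier, counted from the separated molecules, by 5.6 kcal/mol.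

What does a surrounding medium do? Four continuum treatments answer that. The barrier, counted from the separated molecules, rises by 1.3 kcal/mol on the way from the gas phase into a conductor-like polarizable continuum model of toluene, at B3LYP-D3(BJ)/def2-SVP, in electronic energy, and the barrier, counted from the separated molecules, rises by 2.7 kcal/mol on the way from the gas phase into the SMD (solvation model based on density) continuum model of toluene, at B3LYP-D3(BJ)/def2-SVP, in electronic energy. The barrier, counted from the separated molecules, rises by 2.4 kcal/mol on the way from the gas phase into a conductor-like polarizable continuum model of acetonitrile, at B3LYP-D3(BJ)/def2-SVP, in electronic energy, and the barrier, counted from the separated molecules, rises by 3.2 kcal/mol on the way from the gas phase into the SMD (solvation model based on density) continuum model of acetonitrile, at B3LYP-D3(BJ)/def2-SVP, in electronic energy.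

Where does the step lead? The path ends with a -77.2 kcal/mol reaction energy between the minima at the two ends of the path, in electronic energy at ωB97M-V/def2-TZVP//B3LYP-D3(BJ)/def2-SVP in the gas phase. The geometry's own level gives a -68.9 kcal/mol reaction energy between the minima at the two ends of the path, in electronic energy at B3LYP-D3(BJ)/def2-SVP in the gas phase. The two sides, taken apart, show a -83.8 kcal/mol reaction energy between the separate, relaxed molecules of the two sides, in electronic energy at ωB97M-V/def2-TZVP//B3LYP-D3(BJ)/def2-SVP in the gas phase. The blind forecast of -65.0 kcal/mol for the reaction energy in electronic energy between the separate, relaxed molecules of the two sides at ωB97M-V/def2-TZVP//B3LYP-D3(BJ)/def2-SVP in the gas phase was 18.8 kcal/mol too high.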